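Reactant end of the path: two partners, and I write down what each one is. The first is `[CH:4]#[N+:3][S-:8]`. C4 carries a hydrogen and is triple-bonded to N3. N3 carries the formal plus charge. S8, bonded to N3, carries the formal minus charge. The second partner is `CO[C:5]#[CH:6]`. C5 bears the methoxy group, C6 bears a hydrogen, and C5 and C6 share a triple bond.

Now the other end. The product is `CO[c:5]1[cH:6][cH:4][n:3][s:8]1`, a ring of five atoms. I walk round it: C5, S8, N3, C4, C6, and back to C5. The methoxy group stays on C5. I compare the two ends and settle the count: two bonds form, C4-C6 and S8-C5. C4-N3 and C6-C5 are drawn as triple bonds in the partners, and both stand as ring bonds in the product.

Three things are open for me. How high is the climb? Where on the path does the transition state lie? And do C4-C6 and S8-C5 change together or one after the other?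

I settle my terms now. For the energies, what follows is electronic energy at B3LYP-D3(BJ)/def2-SVP in the gas phase wherever nothing else is named, with each barrier counted from the complex of the two partners. For the bonds, by bond order is meant the Wiberg bond order in the IAO basis, by charge the IAO charge.

Height comes next. The climb comes out as a barrier of 14.0 kcal/mol in electronic energy above the complex of the two partners at B3LYP-D3(BJ)/def2-SVP in the gas phase. Beside it I set a barrier of 16.4 kcal/mol in electronic energy above the complex of the two partners at ωB97M-V/def2-TZVP//B3LYP-D3(BJ)/def2-SVP in the gas phase.

Now the place of the top on the path. In the calculation, the transition state lies at 18% of the stretch of the path in which the bonds change. I want that in terms of the bonds as well. Judged by how far the bond changes have come, the transition state is early.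

I stay at the top and compare the two new bonds. At the transition state, C4-C6 and S8-C5 are about equally far along. I note that and walk on toward the ring. How does the whole change run? Along the path the bonds change in one stage. I look at each new bond on its own. C4-C6 reaches half of its change at 39% of the stretch of the path in which the bonds change. S8-C5 reaches half of its change at 46% of that stretch.

Now a stop on the way to the ring. What do the pairs C4 and C6, S8 and C5 look like there? 51% into the stretch of the path in which the bonds change, the electronic energy at B3LYP-D3(BJ)/def2-SVP in the gas phase stands at 13.8 kcal/mol below the complex of the two partners; C4-C6 is 1.76 Å long (bond order 0.85), S8-C5 is 2.54 Å long (0.62).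

I walk on to the product end of the stretch, with the ring of `CO[c:5]1[cH:6][cH:4][n:3][s:8]1` in reach. What do the same two bonds show there? 97% into that stretch the energy stands at -72.1 kcal/mol; C4-C6 is 1.44 Å long (bond order 1.22), S8-C5 is 1.92 Å long (1.03).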